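`CCC(=O)c1ccc[c:7]([N+:8]#[C-:4])c1`

Which groups sit at the reacting atoms? The ring carbon C7 carries N8, and N8 is triply bonded to the terminal carbon C4. N8 bears a formal plus charge and C4 a formal minus charge. A propanoyl group sits on the same ring, meta to C7.

What changes between the two sides? The step as drawn is `CCC(=O)c1ccc[c:7]([N+:8]#[C-:4])c1>>CCC(=O)c1ccc[c:7]([C:4]#[N:8])c1`. The bond C7-C4 forms and the bond C7-N8 breaks, while N8 and C4 stay triply bonded. The step drawn here, read from left to right, is a rearrangement of an isocyanide to a nitrile.

What would one expect from these structures alone? The forecaster pictured C7 bridged between N8 and C4 at the saddle point. It reasoned that the linear unit would have to bend and that the strong bond from the ring to nitrogen would have to start breaking before the new bond is well developed. The forecaster judged that this demand would set the height of the barrier. The forecaster assumed that the meta propanoyl group would alter the barrier by a small amount. For the energy of the whole step, the forecaster reasoned that the divalent terminal carbon would give way to a fully satisfied triple bond. It expected the bond formed at C7 to be stronger than the bond broken there. The product should therefore lie below the reactant.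

How high is the climb in the calculation? The level is ωB97M-V/def2-TZVP//B3LYP-D3(BJ)/def2-SVP in the gas phase and the energies are given in electronic energy, unless something else is named; a barrier is counted from the reactant at its lowest located minimum. The calculation arrives at a barrier in electronic energy above the reactant at its lowest located minimum at ωB97M-V/def2-TZVP//B3LYP-D3(BJ)/def2-SVP in the gas phase that comes to 37.1 kcal/mol. On this climb, the blind forecast of 38.0 kcal/mol for the barrier in electronic energy above the reactant at its lowest located minimum at ωB97M-V/def2-TZVP//B3LYP-D3(BJ)/def2-SVP in the gas phase was 0.9 kcal/mol too high, which counts as a hit.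

What happens to that number when the kind of energy changes? The first correction brings a barrier in electronic energy with zero-point energy above the reactant at its lowest located minimum at ωB97M-V/def2-TZVP//B3LYP-D3(BJ)/def2-SVP in the gas phase that comes to 35.4 kcal/mol. Next comes a barrier in enthalpy above the reactant at its lowest located minimum at ωB97M-V/def2-TZVP//B3LYP-D3(BJ)/def2-SVP in the gas phase that comes to 35.3 kcal/mol. The quantity that enters the rate of a step is the gap between saddle point and reactant once thermal motion is counted. For this saddle point the calculation has a barrier in free energy (harmonic, 1 atm) above the reactant at its lowest located minimum at ωB97M-V/def2-TZVP//B3LYP-D3(BJ)/def2-SVP in the gas phase that comes to 35.6 kcal/mol. With another treatment of the low modes and another standard state, the step has a barrier in free energy (low modes after Grimme, 1 M) above the reactant at its lowest located minimum at ωB97M-V/def2-TZVP//B3LYP-D3(BJ)/def2-SVP in the gas phase that comes to 35.6 kcal/mol.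

What does the choice of method do, with the structures held fixed? Side by side, the barrier in electronic energy above the reactant at its lowest located minimum in the gas phase, always with the saddle point and the minima on both sides as optimised at B3LYP-D3(BJ)/def2-SVP, comes to 42.1 kcal/mol at B3LYP-D3(BJ)/def2-SVP, 38.3 kcal/mol at ωB97X-D/6-311+G(d,p), 42.1 kcal/mol at ωB97X-D/def2-SVP, 38.8 kcal/mol at ωB97X-D/def2-TZVP and 37.1 kcal/mol at ωB97M-V/def2-TZVP. Measured against the level of the geometry, going from B3LYP-D3(BJ)/def2-SVP to ωB97X-D/def2-TZVP//B3LYP-D3(BJ)/def2-SVP, in electronic energy in the gas phase, lowers the barrier, counted from the reactant at its lowest located minimum, by 3.3 kcal/mol.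

What does a surrounding continuum do to the climb? For acetonitrile, going from the gas phase to the SMD (solvation model based on density) continuum model of acetonitrile at B3LYP-D3(BJ)/def2-SVP, in electronic energy, moves the barrier, counted from the reactant at its lowest located minimum, by 0.3 kcal/mol, which counts as about the same. For toluene, going from the gas phase to the SMD (solvation model based on density) continuum model of toluene at B3LYP-D3(BJ)/def2-SVP, in electronic energy, moves the barrier, counted from the reactant at its lowest located minimum, by 0.2 kcal/mol, which counts as about the same.

Where does the step lead? The path has a reaction energy of -19.7 kcal/mol in electronic energy between the minima at the two ends of the path at ωB97M-V/def2-TZVP//B3LYP-D3(BJ)/def2-SVP in the gas phase. The two molecules have a reaction energy of -19.7 kcal/mol in electronic energy between the separate, relaxed molecules of the two sides at ωB97M-V/def2-TZVP//B3LYP-D3(BJ)/def2-SVP in the gas phase. The blind forecast of -22.0 kcal/mol for the reaction energy in electronic energy between the separate, relaxed molecules of the two sides at ωB97M-V/def2-TZVP//B3LYP-D3(BJ)/def2-SVP in the gas phase was 2.3 kcal/mol too low.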